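Notes on one swapped group. Structures first: `CC(=O)[CH:5]=[N+:4]=[N-:9]` has an acetyl group on C5, the carbon of the diazo unit, and `CC[CH:5]=[N+:4]=[N-:9]` has an ethyl group on that same carbon. The partner in both is `c1coc(C[C:6]#[CH:1])n1`: C1 is the terminal alkyne carbon with its hydrogen, and C6 carries a methylene that links the triple bond to the oxazole ring. Drawn out for the acetyl member, the step is `CC(=O)[CH:5]=[N+:4]=[N-:9].c1coc(C[C:6]#[CH:1])n1>>CC(=O)[C@H:5]1[N:4]=[N:9][CH:1]=[C:6]1Cc1ncco1`. C5-C6 forms, N9-C1 forms, and the five-membered ring of `CC(=O)[C@H]1N=NC=C1Cc1ncco1` closes. The changed group stands directly on an atom that gains a bond.

The forecaster reasoned that the unchanged alkyne was electron-neutral and that any difference had to come from C5. The forecaster thought that the diazo compound would push electrons from a filled orbital concentrated on C5 into the empty orbital of the alkyne. An ethyl group should raise that filled orbital and make the dipole more reactive. An acetyl group should lower it through conjugation and stabilize the reactant, and that conjugation should be partly lost at the transition state. The forecaster concluded that the ethyl member would have the clearly lower barrier. It also guessed the size of the gap.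

What follows is electronic energy at ωB97M-V/def2-TZVP on geometries from B3LYP-D3(BJ)/def2-SVP in the gas phase wherever nothing else is named, with each barrier counted from the separated molecules. The blind forecast that the ethyl member would have the lower barrier holds: the barrier in electronic energy above the separated molecules at ωB97M-V/def2-TZVP//B3LYP-D3(BJ)/def2-SVP in the gas phase for the acetyl member, 16.9 kcal/mol, is higher than that for the ethyl member, 12.2 kcal/mol. For the spacing of the two barriers, the barrier in electronic energy above the separated molecules at ωB97M-V/def2-TZVP//B3LYP-D3(BJ)/def2-SVP in the gas phase of the ethyl member lies 4.7 kcal/mol below that of the acetyl member. The blind forecast of 4.0 kcal/mol for the gap by which the ethyl member would lie below the other, both barriers taken in electronic energy above the separated molecules at ωB97M-V/def2-TZVP//B3LYP-D3(BJ)/def2-SVP in the gas phase, came out 0.7 kcal/mol too small, which counts as a hit.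

Now the two transition states, one bond at a time. The reacting atoms form a ring of five in each, and the acetyl member's is s-trans, with the carbonyl oxygen on the side of its bond to C5 away from the double bond C5-N4. The group sits on C5. The bond to ask about next is C5-C6. The optimised structures show a C5-C6 distance of 2.24 Å at the transition state of the acetyl member and a C5-C6 distance of 2.27 Å at the transition state of the ethyl member. Then comes N9-C1, at the other end of the dipole. N9-C1 at the transition state of the ethyl member, 2.31 Å, is longer than that bond at the transition state of the acetyl member, 2.21 Å.

Next, bond orders. By bond order is meant the Wiberg bond order in the IAO basis, at B3LYP-D3(BJ)/def2-SVP. The mean share of their change in bond order that the two forming bonds have made at the transition state of the acetyl member, 29%, and that at the transition state of the ethyl member, 26%, are about the same. Within the acetyl member, C5-C6 and N9-C1 are about equally far along at the transition state of the acetyl member. How evenly the two bonds change is the synchronicity: the synchronicity at the transition state of the acetyl member, 0.97, is larger than that at the transition state of the ethyl member, 0.89. On position along the path, the transition state is early in both members.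

At the product end of the path, the reaction energy in electronic energy between the separate, relaxed molecules of the two sides at ωB97M-V/def2-TZVP//B3LYP-D3(BJ)/def2-SVP in the gas phase for the ethyl member, -60.8 kcal/mol, is lower than that for the acetyl member, -52.6 kcal/mol. A second look at the two barriers: the barrier in electronic energy above the separated molecules at B3LYP-D3(BJ)/def2-SVP in the gas phase for the acetyl member, 11.3 kcal/mol, is higher than that for the ethyl member, 8.3 kcal/mol.

Does the N9-C1 distance at the transition state go along with the barrier here?

In this pair the lower barrier in electronic energy above the separated molecules at ωB97M-V/def2-TZVP//B3LYP-D3(BJ)/def2-SVP in the gas phase goes with the longer N9-C1 distance at the transition state.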